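`C=[C:6](/[C:1](C)=[CH:5]\C)[NH:8]N`

Let us begin with the bonds. One new bond is needed, N8-C5, and it forms between the nitrogen that sits on C6 and the carbon at the other end of the C1-C5 double bond. Take the reactant, `C=[C:6](/[C:1](C)=[CH:5]\C)[NH:8]N`, and trace the chain: N8 is bonded to C6, C6 to C1, C1 to C5. What happens when N8 reaches round to C5? A ring closes, and you can read it in the product, `C=[C:6]1[C-:1](C)[C@@H:5](C)[N@@H+:8]1N`. C1-C5 drops to a single bond. As drawn, N8 keeps its hydrogen and its amino group and takes on a fourth bond, so it carries a positive formal charge, and C1 carries a negative one. How do the reacting atoms lie at the saddle point? They form a ring of four atoms: N8, C6, C1 and C5.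

You now have the step. What you lack is its price, and a price always belongs to some level. The saddle point and the minima on both sides of it were optimised at B3LYP-D3(BJ)/def2-SVP, and each other level is a single point on those geometries. One convention, said once: barriers are counted from the minimum at the reactant end of the path; unless something else is named they are given in electronic energy, in the gas phase, at B3LYP-D3(BJ)/def2-SVP.

How high is the climb at the geometry's own level? The calculation gives a barrier in electronic energy above the minimum at the reactant end of the path at B3LYP-D3(BJ)/def2-SVP in the gas phase that comes to 65.5 kcal/mol. And where does the path end? The same calculation gives a reaction energy in electronic energy between the minima at the two ends of the path at B3LYP-D3(BJ)/def2-SVP in the gas phase that comes to 53.1 kcal/mol.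

How much does the barrier move when you change the level? Take the next one by name. There the calculation gives a barrier in electronic energy above the minimum at the reactant end of the path at M06-2X/def2-TZVP//B3LYP-D3(BJ)/def2-SVP in the gas phase that comes to 68.3 kcal/mol. As for the shift, going from B3LYP-D3(BJ)/def2-SVP to M06-2X/def2-TZVP//B3LYP-D3(BJ)/def2-SVP, in electronic energy in the gas phase, raises the barrier, counted from the minimum at the reactant end of the path, by 2.8 kcal/mol. For the far end of the path it gives a reaction energy in electronic energy between the minima at the two ends of the path at M06-2X/def2-TZVP//B3LYP-D3(BJ)/def2-SVP in the gas phase that comes to 52.7 kcal/mol.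

One level is left. What does it make of the same saddle point? The calculation gives a barrier in electronic energy above the minimum at the reactant end of the path at ωB97M-V/def2-TZVP//B3LYP-D3(BJ)/def2-SVP in the gas phase that comes to 67.1 kcal/mol. Between the two ends it gives a reaction energy in electronic energy between the minima at the two ends of the path at ωB97M-V/def2-TZVP//B3LYP-D3(BJ)/def2-SVP in the gas phase that comes to 52.0 kcal/mol. Set against the geometry's own level, going from B3LYP-D3(BJ)/def2-SVP to ωB97M-V/def2-TZVP//B3LYP-D3(BJ)/def2-SVP, in electronic energy in the gas phase, raises the barrier, counted from the minimum at the reactant end of the path, by 1.6 kcal/mol.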